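`CC(=O)[N-:2]/[N+:1](C)=[N:3]/C.C/[CH:4]=[CH:6]/OC(F)(F)F>>CC(=O)[N:2]1[N:1](C)[N:3](C)[C@H:4](C)[C@H:6]1OC(F)(F)F`

`C/[N:3]=[N+:1](\C)[N-:2]C(=O)C(F)(F)F.C/[CH:4]=[CH:6]/OC(F)(F)F>>C[N:3]1[N:1](C)[N:2](C(=O)C(F)(F)F)[C@H:6](OC(F)(F)F)[C@H:4]1C`

The two reactions shown share their class: either one, taken from left to right as drawn, is a 1,3-dipolar cycloaddition of an azimine to an alkene.

The one change between the two reactions lies in the group on N2: the acetyl member carries an acetyl group there, and the trifluoroacetyl member carries a trifluoroacetyl group, with three fluorine atoms in place of the three hydrogen atoms of the acetyl group's methyl. On the left-hand side of each reaction stand two separate molecules. One is the azimine, an open chain of three nitrogen atoms in the order N3, N1, N2: N3 bears a methyl group and is drawn with a double bond to N1, N1 bears a methyl group and a formal positive charge, and N2 bears the varied group and a formal negative charge. The other is the alkene, with a double bond between C4 and C6; C4 bears a methyl group and C6 a trifluoromethoxy group. On the right-hand side of each reaction stands one molecule, a ring of five atoms in the order N1, N2, C6, C4, N3, with no formal charges. Two bonds form, N3-C4 and N2-C6. N3-N1 drops to a single bond, and C4-C6 drops to a single bond. On both sides the varied group is attached directly to N2, an atom of one of the new bonds. The fluorine atoms of the trifluoroacetyl member stand further off, on the second carbon atom out from N2.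

The structures of reactants and products were optimised once, at B3LYP-D3(BJ)/def2-SVP, and both levels use them; only the level changes; the reaction energies stay electronic and in the gas phase; for both members the reaction energy is taken between the separate, relaxed molecules of the two sides, right-hand side less left-hand side; lower means more negative or less positive, and a lower member is named only where the two differ by more than 1.0 kcal/mol.

The acetyl member's reaction energy at B3LYP-D3(BJ)/def2-SVP amounts to -51.5 kcal/mol, the trifluoroacetyl member's to -46.0 kcal/mol; the two differ by 5.5 kcal/mol, with the acetyl member the lower.

Taken at ωB97M-V/def2-TZVP, the reaction energy is -53.7 kcal/mol in the acetyl member's case and -46.5 kcal/mol in the trifluoroacetyl member's, so that the acetyl member lies 7.2 kcal/mol lower.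

Subtracting the acetyl member's reaction energy from the trifluoroacetyl member's gives the energy of a formal exchange: the trifluoroacetyl member's reaction forwards, the acetyl member's backwards.

The step from B3LYP-D3(BJ)/def2-SVP to ωB97M-V/def2-TZVP changes the reaction energy of the acetyl member by -2.2 kcal/mol and that of the trifluoroacetyl member by -0.5 kcal/mol: the difference goes from +5.5 kcal/mol to +7.2 kcal/mol, a change of 1.7 kcal/mol.

For this class the count runs over 300 pairs, which draw on 222 reactions: the median shift of a reaction energy is 1.4 kcal/mol in size, the median change of a difference 0.8 kcal/mol; eight in ten differences change by 1.4 kcal/mol or less; a lower member is named at B3LYP-D3(BJ)/def2-SVP in 235 pairs; at ωB97M-V/def2-TZVP that member stays lower in 214, gives way in none, and the call is too close in 21; the pairs counted for the class include this pair.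

Given a further pair from this class, carry the difference at B3LYP-D3(BJ)/def2-SVP over unchanged; eight times out of ten the difference at ωB97M-V/def2-TZVP lies within 1.4 kcal/mol of that; the lower member stays the lower in 214 of 235 pairs that can be ranked; one reaction energy alone shifts by 1.4 kcal/mol in the median, more than the 0.8 kcal/mol of a difference but short of double; the 1.4 kcal/mol reflects how the differences scatter, not how accurate either level is.

This pair: a change of 1.7 kcal/mol in the difference, outside the 1.4 kcal/mol that covers eight pairs in ten; the ranking is the same both times: the acetyl member lies lower at B3LYP-D3(BJ)/def2-SVP and at ωB97M-V/def2-TZVP.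

How often such an estimate holds was counted on some computed cases of the class; for further cases it may hold less often.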